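`c1ccc([C:9]#[C:3][CH2:2][O:8][S:1]c2ccccc2)cc1`

On the left of this drawing a phenyl ring sits on C9 and a second phenyl ring sits on S1: `c1ccc([C:9]#[C:3][CH2:2][O:8][S:1]c2ccccc2)cc1>>c1ccc([C:9](=[C:3]=[CH2:2])[S@:1](c2ccccc2)=[O:8])cc1`. Between those two rings runs a short chain. C9 is triple-bonded to C3, C3 carries the methylene carbon C2, C2 is joined to O8, and O8 is joined to S1. On the right, S1 is bonded to C9 and to a terminal O8, and C2 is the methylene end of an allene.

As drawn, from left to right, this step is a [2,3]-sigmatropic rearrangement of a propargylic sulfenate to an allenyl sulfoxide.

One bond forms, C9-S1, and one breaks, C2-O8. C9-C3 drops to a double bond, C3-C2 rises to a double bond, and O8-S1 rises to a double bond. At the transition state the reacting atoms form a ring of five atoms.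

From the structures one would expect the sulfur to reach for C9 as the carbon-oxygen bond loosens. The forecaster reasoned that the sulfur was soft and nucleophilic. It thought the carbon-oxygen bond was already weak. The forecaster expected the phenyl ring on C9 to steady the developing partial charge. It judged that these features would keep the barrier down. For the overall energy change, the forecaster argued that a sulfoxide would be strongly stabilised relative to a sulfenate ester. It expected a penalty for turning a phenyl-conjugated alkyne into a terminal allene. It concluded that the sulfoxide gain should outweigh that penalty and leave the step clearly downhill.

How high is the climb? Unless something else is named, an energy here is an electronic energy at ωB97M-V/def2-TZVP on geometries from B3LYP-D3(BJ)/def2-SVP in the gas phase and a barrier is counted from the reactant at its lowest located minimum. The calculation gives a barrier that comes to 24.4 kcal/mol in electronic energy above the reactant at its lowest located minimum at ωB97M-V/def2-TZVP//B3LYP-D3(BJ)/def2-SVP in the gas phase. The blind forecast of 17.0 kcal/mol for the barrier in electronic energy above the reactant at its lowest located minimum at ωB97M-V/def2-TZVP//B3LYP-D3(BJ)/def2-SVP in the gas phase turned out 7.4 kcal/mol too low.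

Zero-point energy is the vibrational energy that a molecule keeps even at absolute zero. Counting it at both ends of the climb leaves a barrier that comes to 22.4 kcal/mol in electronic energy with zero-point energy above the reactant at its lowest located minimum at ωB97M-V/def2-TZVP//B3LYP-D3(BJ)/def2-SVP in the gas phase. Taking enthalpy next yields a barrier that comes to 22.3 kcal/mol in enthalpy above the reactant at its lowest located minimum at ωB97M-V/def2-TZVP//B3LYP-D3(BJ)/def2-SVP in the gas phase. The move to free energy brings a barrier that comes to 22.8 kcal/mol in free energy (harmonic, 1 atm) above the reactant at its lowest located minimum at ωB97M-V/def2-TZVP//B3LYP-D3(BJ)/def2-SVP in the gas phase. Treating the low modes separately gives a barrier that comes to 22.6 kcal/mol in free energy (low modes after Grimme, 1 atm) above the reactant at its lowest located minimum at ωB97M-V/def2-TZVP//B3LYP-D3(BJ)/def2-SVP in the gas phase. Changing the standard state produces a barrier that comes to 22.8 kcal/mol in free energy (harmonic, 1 M) above the reactant at its lowest located minimum at ωB97M-V/def2-TZVP//B3LYP-D3(BJ)/def2-SVP in the gas phase. Its counterpart with treated low modes is a barrier that comes to 22.6 kcal/mol in free energy (low modes after Grimme, 1 M) above the reactant at its lowest located minimum at ωB97M-V/def2-TZVP//B3LYP-D3(BJ)/def2-SVP in the gas phase.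

Where does the step lead? The path ends with a reaction energy that comes to 1.3 kcal/mol in electronic energy between the minima at the two ends of the path at ωB97M-V/def2-TZVP//B3LYP-D3(BJ)/def2-SVP in the gas phase. The step has a reaction energy that comes to 1.3 kcal/mol in electronic energy between the reactant and the product, each at its lowest located minimum at ωB97M-V/def2-TZVP//B3LYP-D3(BJ)/def2-SVP in the gas phase. The path also shows a reaction energy that comes to 10.4 kcal/mol in electronic energy between the minima at the two ends of the path at B3LYP-D3(BJ)/def2-SVP in the gas phase. The blind forecast of -18.0 kcal/mol for the reaction energy in electronic energy between the reactant and the product, each at its lowest located minimum at ωB97M-V/def2-TZVP//B3LYP-D3(BJ)/def2-SVP in the gas phase turned out 19.3 kcal/mol too low. By experiment this kind of rearrangement runs downhill, even where a calculation makes it uphill: in solution, propargylic sulfenates as a rule turn wholly into the allenyl sulfoxides.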